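`CC[C@@:6]1(c2ccc(Cl)cc2)[CH2:8][C:9](=O)[O:5]1`

Question: how do the bonds C8-C9, C6-O5, C8-C6 and O5-C9 change in `CC[C@@:6]1(c2ccc(Cl)cc2)[CH2:8][C:9](=O)[O:5]1>>CC[C:6](c1ccc(Cl)cc1)=[CH2:8].O=[C:9]=[O:5]`, and what barrier does this step have? As drawn, from left to right, this step is a loss of carbon dioxide from a beta-lactone ([2+2] cycloreversion to an alkene).

Two bonds have to break: C8-C9 and C6-O5. The reactant is a single molecule with a four-membered ring, made up of C6, C8, C9 and O5 in that order around the ring. C9 is the carbonyl carbon of the lactone: besides its ring neighbours C8 and O5, it bears an unlabelled oxygen outside the ring through a double bond. O5 is the ring oxygen, the ester oxygen that links C9 to C6. C8 is a ring methylene carbon with two hydrogens, and it joins C9 to C6 on the other side of the ring. C6 is the stereocentre of the molecule. It carries no hydrogen: besides O5 and C8 it holds an ethyl group and a phenyl ring with chlorine in the para position. These two groups stay attached to C6, and none of their bonds is among those that change as drawn.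

With C8-C9 and C6-O5 broken, the ring is gone and two molecules stand in its place. In the alkene, C8-C6 rises to a double bond: C8 is now a terminal methylene end, and C6, with the ethyl group and the aryl ring, is no longer a stereocentre. In carbon dioxide, O5-C9 rises to a double bond, and C9 bears two doubly bonded oxygens.

On geometries from B3LYP-D3(BJ)/def2-SVP throughout: electronic energies in the gas phase, with barriers from the reactant at its lowest located minimum. 31.6 kcal/mol at B3LYP-D3(BJ)/def2-SVP, 27.7 kcal/mol at B3LYP-D3(BJ)/def2-TZVP: this step's barrier moves by -3.9 kcal/mol between the two. The 166 steps of its class computed alike show -3.1 kcal/mol in the median for that change, eight of ten between -3.9 kcal/mol and -2.3 kcal/mol: this step lies at the lower edge of that span. Add the class's median to a barrier at B3LYP-D3(BJ)/def2-SVP: in eight of ten or more of these steps the sum lay within 0.8 kcal/mol of the barrier at B3LYP-D3(BJ)/def2-TZVP; on a next step of the class allow for as much. Tried on this step: 28.5 kcal/mol expected, 27.7 kcal/mol found at B3LYP-D3(BJ)/def2-TZVP: off by 0.8 kcal/mol, inside the allowance. On the same geometries the more reliable ωB97M-V/def2-TZVP gives this step a barrier of 38.5 kcal/mol.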